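Let us begin with what the forecaster could see: the structures on the board, the bonds that change, the level and the medium. It saw no number of the calculation, neither an energy nor a distance. We draw the step for ourselves: `O=[S@@:1]1[O:8][CH2:3][CH:2]=[CH:6][C@H:4]1c1cccc(Cl)c1>>O=[S:1]=[O:8].Clc1cccc(/[CH:4]=[CH:6]/[CH:2]=[CH2:3])c1`. The step drawn here, read from left to right, is a retro-hetero-Diels-Alder loss of sulfur dioxide from a sultine to a diene.

Let us walk round the ring on the left. S1 carries the ring oxygen O8 and a second oxygen. O8 is joined to the methylene carbon C3, C3 to C2, C2 is double-bonded to C6, C6 is joined to C4, and C4 is bonded back to S1, so the drawn ring has six atoms. C4 also bears the chlorophenyl group. On the right we have sulfur dioxide and a diene with that same aryl group on C4. Comparing the two sides, two bonds break: C4-S1 and C3-O8. C4-C6 rises to a double bond, C2-C3 rises to a double bond, O8-S1 rises to a double bond, and C6-C2 drops to a single bond.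

Now the forecaster's reasoning, as it went. The forecaster reasoned that the carbon-sulfur bond would be the longer and weaker of the two in the reactant. It argued that partial rupture at C4 would gain from delocalization into the aryl ring and toward C6. The forecaster judged that a ring of this type would be fragile, with a carbon-sulfur bond that would stretch easily. The forecaster thought that an aryl group next to sulfur would lower the barrier a little further. It concluded with one figure for the barrier in enthalpy. The forecaster reasoned that the reverse reaction would have an early transition state with long forming bonds. Seen from the fragmentation, that transition state should look late. The carbon-sulfur distance should be close to broken, and the carbon-oxygen bond should be well stretched. The forecaster pictured one definite distance for each of these two bonds.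

Now we turn to the calculation, and to the energies. Unless something else is named, an energy here is an enthalpy at PBE0-D3(BJ)/def2-TZVP on geometries from B3LYP-D3(BJ)/def2-SVP in the gas phase, and a barrier is counted from the reactant at its lowest located minimum. Comparing the two ends of the step, we have a 6.4 kcal/mol reaction energy in enthalpy between the separate, relaxed molecules of the two sides at PBE0-D3(BJ)/def2-TZVP//B3LYP-D3(BJ)/def2-SVP in the gas phase. For the climb to the transition state, the calculation gives a 19.5 kcal/mol barrier in enthalpy above the reactant at its lowest located minimum at PBE0-D3(BJ)/def2-TZVP//B3LYP-D3(BJ)/def2-SVP in the gas phase. The blind forecast of 24.0 kcal/mol for the barrier in enthalpy above the reactant at its lowest located minimum at PBE0-D3(BJ)/def2-TZVP//B3LYP-D3(BJ)/def2-SVP in the gas phase came out 4.5 kcal/mol too high.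

Let us put the distances on the board, beginning with the bond at the aryl-bearing carbon. The optimised structures have C4-S1 at 1.95 Å at the reactant end of the path and C4-S1 at 2.45 Å at the transition state. The forecast of 2.45 Å for C4-S1 came out exactly right, which counts as a hit. For the ring oxygen we write down C3-O8 at 1.45 Å at the reactant end of the path and C3-O8 at 1.87 Å at the transition state. The forecast of 2.05 Å for C3-O8 came out 0.18 Å too long.

How far have these bonds come, and the others on our list? The bond orders are of Wiberg's kind, in the IAO basis and the charges are IAO charges, at B3LYP-D3(BJ)/def2-SVP. The carbon chain of the coming diene shows a C4-C6 bond order of 1.38 at the transition state, a C2-C3 bond order of 1.34 and a C6-C2 bond order of 1.47. On the sulfur side we note an O8-S1 bond order of 1.10. The two breaking bonds stand at a C4-S1 bond order of 0.32 and a C3-O8 bond order of 0.47.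

Let us also write the charges in pairs, each atom at both points. The sulfur has 1.22 e on S1 at the reactant end of the path and 1.20 e on S1 at the transition state. The ring oxygen has -0.55 e on O8 at the reactant end of the path and -0.63 e on O8 at the transition state. At the aryl-bearing carbon we find -0.25 e on C4 at the reactant end of the path and -0.18 e on C4 at the transition state. The methylene carbon gives -0.07 e on C3 at the reactant end of the path and -0.11 e on C3 at the transition state.

Then the path as a whole. Along the path the bonds change in one stage. C4-S1 has made 60% of its change in bond order at the transition state, and C3-O8 has made 49% of its change in bond order. The two breaking bonds have made 54% of their change in bond order on average. That brings us to the look of the transition state. The blind forecast that the transition state would be late does not hold: the transition state is central.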